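How far along its path does the saddle point of this step lie, and where does that stand among the steps of its class?

Begin at the reactant end of the path, before any bond has started to change, and take the reaction as drawn: `CO[B:8](OC)[CH2:1][C:2](c1cccc(C(F)(F)F)c1)=[O:7]>>CO[B:8](OC)[O:7][C:2](c1cccc(C(F)(F)F)c1)=[CH2:1]`. As drawn, from left to right, this step is a 1,3-shift of boron from carbon to oxygen in an alpha-boryl ketone.

Let us read the left side atom by atom. C2 is the carbonyl carbon of a ketone, doubly bonded to O7. C2 carries an aryl ring, and that ring bears a trifluoromethyl group meta to C2. The other neighbour of C2 is C1, a methylene carbon with two hydrogens. C1 is also bonded to B8, and this boron atom carries two methoxy groups besides C1. At this end of the path B8 has three neighbours, each joined by a single bond, and O7 has C2 as its sole neighbour.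

Now look across the arrow. On the right, B8 still carries its two methoxy groups, and its third neighbour is O7. Boron now has three oxygen atoms around it and no carbon. O7 stands between B8 and C2. C2 keeps its aryl ring with the trifluoromethyl group, and C1 has become a methylene end, still with its two hydrogens, doubly bonded to C2.

Now count what has to change. B8-O7 forms as a new bond. B8-C1 breaks. C1-C2 rises to a double bond. C2-O7 drops to a single bond. That makes one bond formed and one broken, and the two bonds of the chain between them change their order. Boron passes from one end of the chain of C1, C2 and O7 to the other end, and the chain itself stays whole: C2 is bonded to both C1 and O7 on each side of the arrow. The methoxy groups, the aryl ring and the trifluoromethyl group hold none of the changing bonds, and they stand on the same atoms at both ends of the path.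

At B3LYP-D3(BJ)/def2-SVP in the gas phase: electronic energies, counted from the minimum at the reactant end of the path; a bond's progress is the share made of its change in Wiberg bond order between the path's two ends. The step has a barrier of 30.0 kcal/mol and a reaction energy of -9.0 kcal/mol. The saddle point in numbers: B8-O7 1.59 Å (bond order 0.64) and B8-C1 1.89 Å (bond order 0.50). On the mean the two forming and breaking bonds have come 53% of their way at the saddle point; the 32 steps of its class computed alike show a median of 52%, eight of ten between 50% and 54%: this step lies at the upper edge of that span, within a point of its end. Halved at the median of their reaction energies, -14.0 kcal/mol, these steps show a median of 51% at the saddle points of the more downhill half and of 52% in the other half: within a point of each other: in this class the two halves do not part; this step is of the less downhill half. Three classes computed alike, in the order of their median reaction energies, each with that median and with the median of how far the bonds have come at its saddle points: a 1,3-dipolar cycloaddition of a nitrile imine to an alkene, 279 steps: -56.1 kcal/mol, 23%; this step's class, 32 steps: -14.0 kcal/mol, 52%; a [1,5]-sigmatropic hydrogen shift, 528 steps: -3.2 kcal/mol, 49%. On a next step of this step's class allow for 2 points to either side of the class's median: eight of ten or more of its steps lie within that.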